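A: On seeing `[CH2:2]=[C:8](C)/[C:7](N)=[N:6]/C` and `C[C:8]1=[C:7](N)[N:6](C)[CH2:2]1`, the forecaster thought of a ring closure of a four-atom chain. The chain is N6, C7, C8, C2, and its two ends must meet.

B: Let me read the drawing for myself. C2-N6 forms, and that closes a ring of four atoms. C7 carries the amino group, C8 a methyl group, N6 another methyl group. What did the forecaster make of the cost?

A: The forecaster reasoned that the open chain would give up its extended conjugation on closing. It expected the amino group on C7 to soften the C7-N6 double bond and so to make the twisting somewhat cheaper. The forecaster concluded that the step should be uphill and that its barrier should be high for a pericyclic closure.

B: And the look of the saddle point?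

A: The forecaster argued that an uphill step should have a transition state like the ring. It expected the two ends to be close already, yet still beyond a single-bond distance. The forecaster judged the transition state to be late.

B: Then to the geometry. How close are the ends?

A: The calculation gives a C2-N6 distance of 2.01 Å at the transition state, against a C2-N6 distance of 1.50 Å at the product end of the path. The saddle point has a single imaginary frequency of 587i cm-1, and the path has a single stage.

B: Distances alone say nothing about the other three bonds of the ring. What about bond orders?

A: A word on terms: by bond order is meant the Wiberg bond order in the IAO basis, by charge the IAO charge, at B3LYP-D3(BJ)/def2-SVP. The calculation finds a bond order of 0.58 for C2-N6 at the transition state, and C2-N6 stands at 57% of its change in bond order.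

B: And around the ring?

A: There the calculation gives a bond order of 1.32 for C8-C2, a bond order of 1.37 for C7-C8 and a bond order of 1.33 for C7-N6.

B: Do the charges at the two ends move?

A: On the carbon end the calculation has -0.27 e on C2 at the reactant end of the path and -0.14 e on C2 at the transition state. On the nitrogen end it has -0.37 e on N6 at the reactant end of the path and -0.30 e on N6 at the transition state.

B: Now the energies. Which convention?

A: For what comes now, energies are given in electronic energy at ωB97M-V/def2-TZVP//B3LYP-D3(BJ)/def2-SVP in the gas phase, unless something else is named, and a barrier is counted from the minimum at the reactant end of the path. The calculation gives a 49.3 kcal/mol barrier in electronic energy above the minimum at the reactant end of the path at ωB97M-V/def2-TZVP//B3LYP-D3(BJ)/def2-SVP in the gas phase.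

B: How does the choice of functional show in that number?

A: By the calculation, the same saddle point gives a barrier in electronic energy above the minimum at the reactant end of the path in the gas phase of 47.7 kcal/mol at B3LYP-D3(BJ)/def2-SVP, 50.9 kcal/mol at M06-2X/def2-TZVP and 49.3 kcal/mol at ωB97M-V/def2-TZVP.

B: And across the whole step?

A: The calculation gives a reaction energy of 19.3 kcal/mol in electronic energy between the minima at the two ends of the path at ωB97M-V/def2-TZVP//B3LYP-D3(BJ)/def2-SVP in the gas phase.

B: Then the guesses, one at a time. The distance?

A: On the new bond, the blind forecast of 2.05 Å for C2-N6 at the transition state came out 0.04 Å too long, which counts as a hit.

B: The height?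

A: On the climb, the blind forecast of 41.0 kcal/mol for the barrier in electronic energy above the minimum at the reactant end of the path at ωB97M-V/def2-TZVP//B3LYP-D3(BJ)/def2-SVP in the gas phase came out 8.3 kcal/mol too low.

B: And where the saddle point lies on the path?

A: On that point, the blind forecast that the transition state would be late does not hold: the transition state is central.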